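How high is the barrier for this step, and where does it finish? As drawn: `c1cc(-c2c(-c3ccccc3)c(C)cc([CH:1]=[O:8])c2C)ccc1.CC1N(C)[C:3]SC=1C.CO>>c1ccc(cc1)-c1c(c(C)c(cc1C)[C@H:1]([c:3]1[n+](c(C)c(s1)C)C)[O-:8])-c1ccccc1.CO`.

Reading the drawing. On the left, C1 is the aldehyde carbon of the substrate, double-bonded to O8 and attached to a benzene ring. On that ring, one position next to the carbon bearing the aldehyde group holds a methyl group and the other holds a hydrogen; the remaining positions hold a methyl group and two phenyl groups. The trimethylthiazolylidene is a five-membered ring. Its C3 sits between the sulfur and a nitrogen that bears a methyl group. On the right, C1-C3 is a new bond and C1-O8 turns into a single bond; O8 carries a negative formal charge and the ring nitrogen a positive one. The methanol appears on both sides, drawn unchanged.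

As drawn, the step is an addition of an N-heterocyclic carbene to an aldehyde, with methanol beside the oxygen.

The bond orders are of Wiberg's kind, from GFN2-xTB.

Open points for the transition state: how long is C1-C3, and what bond order does it have? And what bond order does C1-O8 have there? The optimised structure shows C1-C3 at 2.04 Å in the transition state and a bond order of 0.38 for C1-C3. Beside these stands a bond order of 1.55 for C1-O8. For comparison, the calculation gives a C1-C3 length of 1.53 Å in the path's last minimum.

Now the energies. Gas-phase electronic energy is meant, counted from the starting minimum; in that minimum the molecules form a single complex. Coordinates and energies rest on OrbMol v2, which is a neural network potential. The potential was fitted to ωB97M-V with def2-TZVPD. Every electronic energy holds a correction from a small network taught on like steps at the potential's target DFT level.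

So, back to the opening question: how high, and where does it finish? The step costs a 6.6 kcal/mol barrier. Its balance is a -3.1 kcal/mol reaction energy between the two end minima, the products lying together as one complex. The start is one located arrangement of the partners, in one conformer, which need not be the lowest. Not drawn is a hydrogen bond at all three points, from a hydroxyl hydrogen of the methanol to O8.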